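`C[C@@:2]1(c2cccc(F)c2)[CH:4]=[CH:9][O:6]1`

The groups worth reading off sit on one ring carbon, C2, in the reaction as drawn: `C[C@@:2]1(c2cccc(F)c2)[CH:4]=[CH:9][O:6]1>>C/[C:2](c1cccc(F)c1)=[CH:4]/[CH:9]=[O:6]`. As drawn, from left to right, this step is a four-electron ring opening of a 2H-oxete.

The reactant has a ring of four atoms: C2, C4, C9 and O6. C2 carries a methyl group and a phenyl ring with a fluorine at its meta position, and inside the ring it is bonded to C4 and to O6. Those four neighbours are all different, so C2 is a stereocentre as drawn. C4 and C9 are the two ring carbons joined by the double bond, and each bears one hydrogen and nothing else. O6 is the ring oxygen, bonded to C2 on one side and to C9 on the other. All the substitution of the ring therefore stands on C2, right beside the oxygen.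

One bond breaks: O6-C2, and with it the ring opens. The other three changes lie in bonds that stay in place. C4-C2 rises to a double bond, C9-C4 drops to a single bond and O6-C9 rises to a double bond.

The product is an open-chain unsaturated aldehyde. C9 is now the aldehyde carbon, with its hydrogen and a double bond to O6. C2 has lost its stereocentre and is an alkene carbon bearing the methyl group and the fluorophenyl ring. As drawn, the methyl group stands trans to C9 across the new double bond to C4, which keeps its hydrogen.

Geometries from B3LYP-D3(BJ)/def2-SVP; on them electronic energies in the gas phase, barriers from the reactant at its lowest located minimum. 22.7 kcal/mol at B3LYP/def2-SVP, 21.9 kcal/mol at B3LYP-D3(BJ)/def2-SVP: this step's barrier moves by -0.8 kcal/mol between the two. Of its class 206 steps are computed alike: for them that move has a median of -0.5 kcal/mol, and eight of ten lie between -0.9 kcal/mol and 0.0 kcal/mol: this step lies inside that span. A small median move, -0.5 kcal/mol: on a next step of this class computed alike allow for 0.5 kcal/mol around the barrier at B3LYP/def2-SVP with the median added: so near the sum came to the barrier at B3LYP-D3(BJ)/def2-SVP in eight of ten or more of these steps. Held against this step: the sum, 22.2 kcal/mol, lies 0.3 kcal/mol from the barrier at B3LYP-D3(BJ)/def2-SVP, 21.9 kcal/mol: inside the allowance.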